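`CC1(O)C[C:8](C)(N)[C:2]1(O)[OH:7]`

The bonds of this step change in a ring of four reacting atoms at the saddle point: C8, C2, O7 and H7. The reaction as drawn is `CC1(O)C[C:8](C)(N)[C:2]1(O)[OH:7]>>CC(O)(C[CH:8](C)N)[C:2](O)=[O:7]`. The bonds that change in this step: a carbon-hydrogen bond forms, a carbon-carbon bond breaks, a hydrogen-oxygen bond breaks and a carbon-oxygen single bond becomes a double bond; the members of its class, steps that start from one molecule, drawn from two public data sets and recomputed here, share this pattern. The sorting looks at the changing bonds and at which of them share an atom, at nothing beyond in the molecule; the members hold up to 10 non-hydrogen atoms.

The reactant is a cyclobutane, with four carbons in its drawn ring, and neither it nor the product carries a formal charge. C2 and C8 are neighbours in that carbon ring. C2 holds two hydroxyl groups, and one of them is the O7-H7 group. The other hydroxyl oxygen has no label. The second ring neighbour of C2 is an unlabelled carbon with a methyl group and a hydroxyl group of its own. C8 holds a methyl group and an amino group, and it has no hydrogen in the reactant. Its second ring neighbour is an unlabelled methylene carbon, and this methylene carbon links C8 to the carbon with the methyl and hydroxyl groups.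

Four bonds are involved in the change. C8-C2 breaks, and the cyclobutane opens at that bond. O7-H7 breaks as well. C8-H7 forms at the carbon with the amino group. C2-O7 rises to a double bond.

The product is an open chain, and a carboxylic acid group is new in it. C2 now bears O7 as a carbonyl oxygen, the unlabelled hydroxyl group and the carbon with the methyl and hydroxyl groups. C8 now bears the former H7 along with its amino group, its methyl group and the methylene carbon.

Both barriers count from the minimum at the reactant end of the path, at B3LYP-D3(BJ)/def2-SVP, with geometries and harmonic frequencies of that level, as an ideal gas at 298.15 K and 1 atm; in this class one molecule passes through the saddle point. From electronic to Gibbs free energy a barrier adds three changes: zero-point energy, thermal enthalpy, and entropy times minus the temperature. A correction of -2.6 kcal/mol leads from this step's barrier of 59.5 kcal/mol in electronic energy to 56.9 kcal/mol in free energy. 191 steps of the class are counted: their median correction is -5.2 kcal/mol, and four of five run from -6.4 kcal/mol to -3.9 kcal/mol; this step's correction lies over that range. A margin of 1.3 kcal/mol around the electronic barrier less 5.2 kcal/mol took in at least four in five of these steps: keep it for a further step. 59.5 kcal/mol less 5.2 kcal/mol leaves 54.3 kcal/mol; computed: 56.9 kcal/mol; the gap, 2.6 kcal/mol, lies outside the margin.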